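In the alkyne `[CH:5]#[C:7]C1CC1`, the terminal carbon C5 carries a hydrogen and the internal carbon C7 carries the cyclopropyl group, with a triple bond between the two. The boron compound `C[B:2](Cl)[Cl:1]` has B2 bearing a methyl group and two chlorines, and one of these chlorines is labelled Cl1. As drawn, the reaction is `C1CC1[C:7]#[CH:5].C[B:2](Cl)[Cl:1]>>C[B:2](Cl)/[C:7](C1CC1)=[CH:5]\[Cl:1]`. The step drawn here, read from left to right, is a haloboration of an alkyne, boron and the halogen adding to one side over four centres. Three drawn changes define the step: C7-B2 forms, C5-Cl1 forms, and B2-Cl1 breaks. Cl1 therefore ends on C5, the methyl group and the second chlorine remain on B2, and the drawn product has a double bond between C7 and C5, with the cyclopropyl group still on C7. The drawing fixes these changes and leaves open the height of the path and the timing of the bonds.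

Throughout, energies are given in electronic energy at B3LYP-D3(BJ)/def2-SVP in the gas phase and a barrier is counted from the complex of the two partners, unless something else is named. Likewise, charges are IAO charges and bond orders are Wiberg bond orders in the IAO basis.

Where on the path does the transition state lie? The transition state lies at 33% of the stretch of the path in which the bonds change. The climb to that saddle point comes out as a barrier that comes to 22.2 kcal/mol above the complex of the two partners, in electronic energy at B3LYP-D3(BJ)/def2-SVP in the gas phase. Beside it stands a barrier that comes to 23.7 kcal/mol above the complex of the two partners, in electronic energy at ωB97M-V/def2-TZVP//B3LYP-D3(BJ)/def2-SVP in the gas phase. How far have the bonds that form and break come at this saddle point? Early or late is judged here by the bond orders: on average the three forming and breaking bonds have come 42% of their way at the transition state (early under 40%, late over 60%), which makes it central; the place on the way, in per cent of the stretch, is a second measure. Of the two new bonds, C7-B2 and C5-Cl1, which has come further at that point? At the transition state, C5-Cl1 is less advanced than C7-B2. And how does C7-B2 stand against B2-Cl1, the bond that is lost? At the transition state, C7-B2 is further along than B2-Cl1.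

How far into the stretch does each of the three bonds reach the middle of its change? C7-B2 has made half of its change by 28% of the stretch of the path in which the bonds change, C5-Cl1 has made half of its change by 40% of that stretch, and B2-Cl1 has made half of its change by 42% of that stretch. Do C5-Cl1 and B2-Cl1, the two bonds at Cl1, change together or one after the other? Along the path C5-Cl1 and B2-Cl1 change together.

Look next at the bonds from Cl1 to C5 and B2: the point at 51% of the stretch of the path in which the bonds change has an electronic energy at B3LYP-D3(BJ)/def2-SVP in the gas phase of 11.8 kcal/mol above the complex of the two partners, with 1.58 Å for C7-B2 (bond order 0.87), 1.96 Å for C5-Cl1 (0.83), 2.21 Å for B2-Cl1 (0.43). Then the bond to look at is B2-Cl1: the point at 100% of that stretch has an energy of -7.5 kcal/mol, with 1.57 Å for C7-B2 (bond order 0.95), 1.76 Å for C5-Cl1 (1.01), 2.93 Å for B2-Cl1 (0.06). The path goes on beyond the point at 100% of that stretch: the energy there is still 2.2 kcal/mol above the minimum at the product end of the path. For the whole step the calculation gives a reaction energy of -9.7 kcal/mol between the minima at the two ends of the path, in electronic energy at B3LYP-D3(BJ)/def2-SVP in the gas phase.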